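How high is the barrier when one ring turns about the single bond that joins it to another ring? The answer begins with the drawings, whose named atoms mark the axis in each case, and whose start and end forms are drawn alike. The source of energies and structures is OrbMol v2 (a neural network potential). No bond forms or breaks along any of these paths, and attention stays on the named atoms around each axis.

Molecule A, `Oc1cc[c:1](-[c:7]2c3ccc(O)cc3[o:2][c:5]2-[c:4]2[cH:3]ccc[c:6]2[CH3:8])c(O)c1`, is built on a five-membered ring that holds an oxygen atom and is fused to a benzene ring carrying a hydroxyl group. Through C4-C5 this ring system holds a separate benzene ring, and through C7-C1 it holds a further benzene ring with hydroxyl groups. Next to the axis of molecule A, C7 bears an aryl ring, O2 is bare, C6 bears a methyl group and C3 bears a hydrogen. In the flat form of molecule A C6 lines up with O2, and C3 with C7. Before the turn the twist about C4-C5 of molecule A is about 50°, at the transition state 3°, after the turn about 50°. C7-C1 of molecule A turns as well on the way.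

Molecule B, `Cc1c[c:13](C)[c:14](-[n:12]2[c:9](-[c:11]3cccc(Cl)c3)n[nH][c:16]2=S)[cH:15]c1`, has a five-membered ring of nitrogen and carbon atoms, joined through N12-C14 to a benzene ring. A benzene ring bearing chlorine hangs from the five-membered ring through C9-C11. Around N12-C14 of molecule B, C13 bears a methyl group, C15 bears a hydrogen, C9 bears an aryl ring and C16 bears a sulfur substituent. In the flat form of molecule B C9 lines up with C15, and C16 with C13. The twist about N12-C14 of molecule B is about 75° before the turn, 6° at the saddle point and about 75° after the turn. A turn about C9-C11 of molecule B comes with the motion.

Molecule C, `Cc1c[c:18](C)[c:19](-[n:21]2[n:17]c(-c3ccc(C(F)(F)F)cc3O)n[c:20]2-[c:24]2ccccc2O)[cH:23]c1`, again places a five-membered ring of nitrogen and carbon atoms on a benzene ring, here through N21-C19. Its five-membered ring also holds, through C20-C24, a benzene ring with a hydroxyl group, and on its remaining carbon a benzene ring with a hydroxyl group and a trifluoromethyl group. Of the four atoms beside the axis of molecule C, C20 bears an aryl ring, N17 is bare, C18 bears a methyl group and C23 bears a hydrogen. Going through the plane brings C20 of molecule C past C23 and N17 past C18. At the transition state the twist about N21-C19 of molecule C comes to 4°; it is about 60° before the turn and about 60° after the turn. The group joined through C20-C24 of molecule C turns as well.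

Each shows a biaryl-type turn through the plane. How do these barriers rank?

Barriers count from the starting form, as gas-phase electronic energy. This count gives a saddle point 4.0 kcal/mol above the start for molecule A. Each barrier comes from one starting conformer only. At the transition state, where C6 of molecule A meets O2, H8···O2 is down to 2.46 Å. The end minus the start of molecule A is 0.2 kcal/mol, too little to call one the lower. The turn reaches a saddle point 31.9 kcal/mol above the start for molecule B. On the edge where C9 of molecule B faces C15, the closest contact at the transition state is C11···H15 at 2.13 Å. The potential imitates ωB97M-V/def2-TZVPD. The end minus the start of molecule B is 0.3 kcal/mol, too little to call one the lower. The same count yields a 9.3 kcal/mol barrier for molecule C. On the edge where C20 of molecule C faces C23, the closest contact at the saddle point is C24···H23 at 2.25 Å. A single way over the top was computed per molecule, and others may exist. The step of molecule C ends 1.8 kcal/mol above its start. From the lowest barrier to the highest the order is molecule A, molecule C, molecule B. Molecule A turns about a bond between carbon atoms, whereas molecules B and C turn about a bond from a ring nitrogen to a ring carbon. These are different molecules, so a gap in barrier need not come from the axis alone.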